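Both reacting carbons carry a methyl group and a double bond to a nitrogen, and each of those nitrogens bears one hydrogen: `[H]/N=[CH:7]\C.[H]/N=[C:4](/C)[OH:8]>>[H]/N=[C:4](C)\[C:7](C)=N\[H].[OH2:8]`. A class here gathers steps in which the same bonds change; in this step a carbon-carbon bond forms, a hydrogen-oxygen bond forms, a carbon-hydrogen bond breaks and a carbon-oxygen bond breaks; its fellow members are steps that start from two molecules, from a public data set, recomputed here. For the class it counts which bonds change and which of them share an atom, nothing else in the molecules; no member has more than 10 non-hydrogen atoms. C7 sits in `[H]/N=[CH:7]\C`, a simple imine, and its remaining substituent is H7. C4 sits in `[H]/N=[C:4](/C)[OH:8]`, the imidic acid form of acetamide, and its remaining substituent is a hydroxyl group, with O8 bonded to C4. Neither molecule carries a formal charge, and O8 is the only oxygen in the drawing. Two molecules enter and two leave. On the imine side C7-H7 breaks, and on the other side C4-O8 breaks. The hydrogen H7 goes to the oxygen, so O8-H7 forms, and the two carbons link, so C4-C7 forms. At the saddle point the atoms C4, C7, H7 and O8 make a ring of four atoms. New in `[H]/N=[C:4](C)\[C:7](C)=N\[H]` is the single bond between C4 and C7, and each of these carbons now bears that bond, a methyl group and a double bond to nitrogen. O8 now bears two hydrogens, the former H7 and the one it brought, as the water molecule `[OH2:8]`. The two barriers told here count from the separated molecules; in this class two molecules meet at the saddle point; all at B3LYP-D3(BJ)/def2-SVP in the gas phase, the geometries and harmonic frequencies too. A barrier with zero-point energy is the electronic barrier plus the change in the energy that vibrations retain at absolute zero. This step's barrier goes from 73.5 kcal/mol in electronic energy to 69.6 kcal/mol with zero-point energy: by -3.9 kcal/mol. 71 of this class's steps give a median correction of -3.0 kcal/mol; their middle four fifths span -4.0 kcal/mol to -2.1 kcal/mol; the step told here lies inside that range. To estimate a further step of this class, take 3.0 kcal/mol off its electronic barrier and expect to be within 1.0 kcal/mol, as for at least four in five counted steps. On this step the rule predicts 70.5 kcal/mol, the calculation finds 69.6 kcal/mol, 0.9 kcal/mol away, inside the margin.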